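The forecaster thought of cost on seeing these structures. I set them down: `FC(F)(F)[c:7]1[n:6][n:8][n:4](-c2ccoc2)[n:9]1>>FC(F)(F)[C:7]#[N+:9][N-:4]c1ccoc1.[N:6]#[N:8]`. The step drawn here, read from left to right, is a loss of dinitrogen from a 2,5-disubstituted tetrazole to a nitrile imine.

I read the drawing. The five-membered ring runs C7, N6, N8, N4, N9 and back to C7. N6 sits between C7 and N8. N9 sits between C7 and N4. C7 carries the trifluoromethyl group. N4 carries the furyl ring. Two bonds break: C7-N6 and N4-N8. N6 and N8 leave as `N#N`. C7, N9 and N4 stay in `FC(F)(F)C#[N+][N-]c1ccoc1`. Both groups stay on their atoms through the step. That much I can take from the drawing.

I retrace the forecaster's reasoning now. It reasoned that the delocalised ring would have to give up that delocalisation. It argued that two strong bonds must stretch before the new triple bond of dinitrogen pays anything back. From that cost the forecaster inferred a figure for the barrier.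

Then the two groups. The forecaster thought the trifluoromethyl group would slow the cleavage of C7-N6. It reasoned that this group would make the carbon end less able to bear the positive charge at N9. It thought the furyl ring would take up negative charge on N4 and help N4-N8 let go. The forecaster pictured C7-N6 as the more stretched of the two bonds at the transition state. It assumed both bonds would stop short of full separation. It judged that the dinitrogen unit would still be uncontracted there. It concluded that the transition state would sit in the middle of the path.

I keep those expectations in front of me and turn to the calculation. I start with the geometry. The ring starts with C7-N6 at 1.35 Å at the reactant end of the path. The saddle point has C7-N6 at 1.77 Å at the transition state. The forecast of 2.05 Å for C7-N6 is 0.28 Å longer than the calculated value.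

The other breaking bond comes next. The ring starts with N4-N8 at 1.34 Å at the reactant end of the path. The optimised saddle structure has N4-N8 at 2.34 Å at the transition state. The forecast of 1.85 Å for N4-N8 is 0.49 Å shorter than the calculated value.

I want a measure of the bonding as well: by bond order is meant the Wiberg bond order in the IAO basis, by charge the IAO charge, at B3LYP-D3(BJ)/def2-SVP. At the saddle point I find C7-N6 with a bond order of 0.54 at the transition state and N4-N8 with a bond order of 0.23. Across the remaining ring bonds I read C7-N9 with a bond order of 1.77, N8-N6 with a bond order of 2.59 and N9-N4 with a bond order of 1.49. By that measure N8-N6 is already well on its way to a triple bond, so the guess that the dinitrogen unit would still be uncontracted does not hold.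

How far has each breaking bond come? C7-N6 stands at 61% of its change in bond order. N4-N8 stands at 82% of its change in bond order. On average the two breaking bonds stand at 71% of their change in bond order. The pair shows a synchronicity of 0.85 at the transition state. The blind forecast that the transition state would be central does not hold: the transition state is late. The path runs in two stages through a single transition state, with no minimum between them. As for the sequence, along the path C7-N6 lags behind N4-N8.

I turn to energies. What follows is free energy (low modes after Grimme, 1 atm) at ωB97M-V/def2-TZVP on geometries from B3LYP-D3(BJ)/def2-SVP in the gas phase wherever nothing else is named, with each barrier counted from the reactant at its lowest located minimum. The two sides of the drawing come first. Between them the calculation places a reaction energy of 6.7 kcal/mol in free energy (low modes after Grimme, 1 atm) between the separate, relaxed molecules of the two sides at ωB97M-V/def2-TZVP//B3LYP-D3(BJ)/def2-SVP in the gas phase.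

One number remains: the climb from the ring to the saddle point. The computed step faces a 44.0 kcal/mol barrier in free energy (low modes after Grimme, 1 atm) above the reactant at its lowest located minimum at ωB97M-V/def2-TZVP//B3LYP-D3(BJ)/def2-SVP in the gas phase. The blind forecast of 37.0 kcal/mol for the barrier in free energy (low modes after Grimme, 1 atm) above the reactant at its lowest located minimum at ωB97M-V/def2-TZVP//B3LYP-D3(BJ)/def2-SVP in the gas phase lies 7.0 kcal/mol under the calculated value.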